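The forecaster's first thought went to this drawing: `[CH2:9]=[NH+:2][CH2-:6].COC[C:7](C)=[CH2:4]>>COC[C@:7]1(C)[CH2:6][NH:2][CH2:9][CH2:4]1`.

The step drawn here, read from left to right, is a 1,3-dipolar cycloaddition of an azomethine ylide to an alkene.

Partner A is `[CH2:9]=[NH+:2][CH2-:6]`, which bears N2, C6 and C9, and partner B is `[CH2:4]=[C:7](C)COC`, which bears C4 and C7.

I read the structures before anything else. In partner A, C9 is double-bonded to N2, N2 bears the plus charge, and C6 bears the minus charge. C9 and C6 each carry two hydrogens and nothing else. In partner B, C4 is a terminal methylene, double-bonded to C7. C7 carries a methyl group and a methoxymethyl group. Two bonds must form, C9-C4 and C6-C7. C9-N2 drops to a single bond, and C4-C7 drops to a single bond. The product has a five-membered ring of C7, C6, N2, C9 and C4. I commit to that reading and move on.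

Now the forecaster's reasoning, one step at a time. The forecaster reasoned that a three-atom partner with nothing to stabilize either end should be very reactive. It assumed that the barrier would depend mostly on how much the partners must distort. It expected the two substituents on C7 to raise the barrier somewhat above that of a bare alkene. The forecaster argued that the two new bonds should be unequal. It reasoned that approach to the substituted C7 would be the harder one, and that C6-C7 should stay the longer bond at the saddle point. The forecaster inferred that the open methylene end at C4 would let C9-C4 close further. It judged that forming two strong bonds and a saturated ring should make the step strongly exothermic. It concluded that the saddle point should come early.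

I turn to the calculation now. What stands at the top of the path? One structure, with a single imaginary frequency of 267i cm-1. I measure the two new contacts there. The optimised structure has a C9-C4 distance of 2.51 Å at the transition state. The forecast of 2.15 Å for C9-C4 is 0.36 Å shorter than the calculated value. On the C7 side I find a C6-C7 distance of 2.49 Å. The forecast of 2.45 Å for C6-C7 is 0.04 Å shorter than the calculated value and counts as a hit. I want the motion across the pass as well. C9-C4 makes up 50% of the stretching of the two forming bonds in the imaginary mode, and C6-C7 makes up 50% of the stretching of the two forming bonds in the imaginary mode.

Energy next. Unless something else is named, barriers are counted from the complex of the two partners and given in electronic energy, in the gas phase, at M06-2X/def2-TZVP//B3LYP-D3(BJ)/def2-SVP. Reshaping comes at a price. Partner A needs 5.6 kcal/mol of electronic energy to distort partner A into its transition-state shape at B3LYP-D3(BJ)/def2-SVP in the gas phase. Partner B needs 5.8 kcal/mol of electronic energy to distort partner B into its transition-state shape at B3LYP-D3(BJ)/def2-SVP in the gas phase. Against those costs I set an electronic interaction energy of -12.2 kcal/mol between the two distorted partners at the transition state at B3LYP-D3(BJ)/def2-SVP in the gas phase. Now I take the height of the pass itself. The calculation arrives at a barrier of 5.4 kcal/mol above the complex of the two partners, in electronic energy at M06-2X/def2-TZVP//B3LYP-D3(BJ)/def2-SVP in the gas phase. The blind forecast of 11.0 kcal/mol for the barrier in electronic energy above the complex of the two partners at M06-2X/def2-TZVP//B3LYP-D3(BJ)/def2-SVP in the gas phase lies 5.6 kcal/mol over the calculated value.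

The path then runs on to the ring. There I find a C9-C4 distance of 1.56 Å at the product end of the path and a C6-C7 distance of 1.56 Å. Over the whole step the computed figure is a reaction energy of -63.1 kcal/mol between the minima at the two ends of the path, in electronic energy at M06-2X/def2-TZVP//B3LYP-D3(BJ)/def2-SVP in the gas phase.

I go back to the frontier orbitals. Partner A has the HOMO of partner A at -4.3 eV at B3LYP-D3(BJ)/def2-SVP and the LUMO of partner A at 0.1 eV at B3LYP-D3(BJ)/def2-SVP. Partner B has the HOMO of partner B at -7.0 eV at B3LYP-D3(BJ)/def2-SVP and the LUMO of partner B at 0.2 eV at B3LYP-D3(BJ)/def2-SVP. The gap from the HOMO of partner A to the LUMO of partner B at B3LYP-D3(BJ)/def2-SVP, 4.5 eV, is smaller than the gap from the HOMO of partner B to the LUMO of partner A at B3LYP-D3(BJ)/def2-SVP, 7.1 eV.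

Now the bonds and the charge. By bond order is meant the Wiberg bond order in the IAO basis, by charge the IAO charge, at B3LYP-D3(BJ)/def2-SVP. Partner A has given up 0.13 e of charge at the transition state, and partner B has taken up 0.13 e of charge at the transition state. The two new contacts show a C9-C4 bond order of 0.25 at the transition state and a C6-C7 bond order of 0.23. The partners' own bonds stand at a C9-N2 bond order of 1.35, a C4-C7 bond order of 1.65 and an N2-C6 bond order of 1.34. How far has each new bond come? C9-C4 has made 25% of its change in bond order, and C6-C7 has made 23% of its change in bond order. On average the two forming bonds stand at 24% of their change in bond order. How do they move along the path? Along the path C9-C4 and C6-C7 change together, and along the path the bonds change in one stage. One question remains: where on the path does the saddle point sit? The blind forecast that the transition state would be early holds: the saddle point is early.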